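Which bonds have to be made and broken, and between which labelled atoms, in `CCO[C@H:6]1[O:7][O:2][O:1][C@@H:5]1C>>C[CH:5]=[O:1].CCO/[CH:6]=[O+:7]/[O-:2]`?

As drawn, from left to right, this step is a cycloreversion of a primary ozonide to a carbonyl oxide and a carbonyl compound.

C6-C5 breaks and O2-O1 breaks. No pair of atoms that stands apart on the left is joined by a new bond on the right. C6-O7 rises to a double bond, and O1-C5 rises to a double bond.

What is the molecule on the left? It is a five-membered ring of C6, O7, O2, O1 and C5, with three oxygens in a row between two directly bonded carbons. Both ring carbons are drawn as stereocentres.

What stands on the right? There are two molecules. Acetaldehyde holds C5 and O1. The other holds the chain C6, O7, O2, with a positive formal charge on O7 and a negative one on O2.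

What sits at the reacting carbons? C6 carries an ethoxy group and a hydrogen; C5 carries a methyl group and a hydrogen.

All energies are electronic energies in the gas phase; one set of geometries, optimised at B3LYP-D3(BJ)/def2-SVP, serves both levels; a reaction energy is the difference between the separate, relaxed molecules of the two sides.

This step's reaction energy is -0.7 kcal/mol at B3LYP-D3(BJ)/def2-SVP and -7.3 kcal/mol at B3LYP-D3(BJ)/def2-TZVP: a shift of -6.6 kcal/mol.

Over 31 counted steps of this class, the median shift is -5.3 kcal/mol, with eight of ten between -6.1 kcal/mol and -4.4 kcal/mol; this step, one of those counted, lies under that span.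

With a further step of this class in hand, its reaction energy at B3LYP-D3(BJ)/def2-SVP less 5.3 kcal/mol stands for the one at B3LYP-D3(BJ)/def2-TZVP, give or take 0.9 kcal/mol (how far that span reaches from its median); it is the shift's spread that the margin measures: how near either level comes to the true value is another matter.

This step by the rule: -0.7 kcal/mol less 5.3 kcal/mol comes to -6.0 kcal/mol; the value computed at B3LYP-D3(BJ)/def2-TZVP is -7.3 kcal/mol, a gap of 1.3 kcal/mol, outside the margin.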